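On the alkene side of `[CH:8]#[N+:7][CH2-:6].C[C:5](C)=[CH:3]C1OCCO1>>C[C:5]1(C)[CH:8]=[N:7][CH2:6][C@@H:3]1C1OCCO1`, C5 carries two methyl groups, while C3 carries one hydrogen and a dioxolane ring, attached through the ring carbon between its two oxygens. On the other partner, C8 bears one hydrogen and a triple bond to N7, C6 is a methylene end with the formal negative charge, and N7 holds the formal positive charge. The new bonds C8-C5 and C6-C3 form, the C8-N7 triple bond drops to a double bond, and the C5-C3 double bond drops to a single bond. The drawn product has a five-membered ring of C5, C8, N7, C6 and C3, with both methyl groups on C5 and the dioxolane ring on C3. As drawn, from left to right, this step is a 1,3-dipolar cycloaddition of a nitrile ylide to an alkene.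

How high is the barrier to this step, and what energy separates its two sides? How far do those numbers differ from level to level? The saddle point and the minima on both sides were optimised at B3LYP-D3(BJ)/def2-SVP, and each further level is a single point on those geometries. Unless something else is named, an energy here is an electronic energy at B3LYP-D3(BJ)/def2-SVP in the gas phase and a barrier is counted from the separated molecules. The geometry's own level places the step at a 4.7 kcal/mol barrier at B3LYP-D3(BJ)/def2-SVP in the gas phase, in electronic energy, above the separated molecules. For the whole step, the calculation arrives at a -71.4 kcal/mol reaction energy at B3LYP-D3(BJ)/def2-SVP in the gas phase, in electronic energy, between the separate, relaxed molecules of the two sides.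

The next single point leaves out the dispersion term and keeps the basis set, and it yields a 12.7 kcal/mol barrier at B3LYP/def2-SVP//B3LYP-D3(BJ)/def2-SVP in the gas phase, in electronic energy, above the separated molecules. Its counterpart for the whole step is a -63.1 kcal/mol reaction energy at B3LYP/def2-SVP//B3LYP-D3(BJ)/def2-SVP in the gas phase, in electronic energy, between the separate, relaxed molecules of the two sides. At B3LYP-D3(BJ)/def2-SVP, in electronic energy, the D3(BJ) dispersion term lowers the barrier, counted from the separated molecules, by 8.0 kcal/mol. Restoring the dispersion term and changing the basis set brings a 3.6 kcal/mol barrier at B3LYP-D3(BJ)/6-31G(d)//B3LYP-D3(BJ)/def2-SVP in the gas phase, in electronic energy, above the separated molecules. The whole step then stands at a -73.9 kcal/mol reaction energy at B3LYP-D3(BJ)/6-31G(d)//B3LYP-D3(BJ)/def2-SVP in the gas phase, in electronic energy, between the separate, relaxed molecules of the two sides. The last single point changes functional and basis set alike, and the computed climb is an 8.2 kcal/mol barrier at ωB97X-D/6-311+G(d,p)//B3LYP-D3(BJ)/def2-SVP in the gas phase, in electronic energy, above the separated molecules. Across the whole step, this single point has a -78.1 kcal/mol reaction energy at ωB97X-D/6-311+G(d,p)//B3LYP-D3(BJ)/def2-SVP in the gas phase, in electronic energy, between the separate, relaxed molecules of the two sides. Set beside the geometry's own level, from B3LYP-D3(BJ)/def2-SVP to ωB97X-D/6-311+G(d,p)//B3LYP-D3(BJ)/def2-SVP the barrier, counted from the separated molecules, rises by 3.5 kcal/mol; both barriers are in electronic energy in the gas phase.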